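Student: How close can somebody get to the barrier and the transition state of this hydrogen shift by looking at the structures alone?

Let me begin with what the forecaster could see, and what stayed hidden. It had the two structures, the list of bonds that change, the method and the medium. It had no energy, no length and no frequency from the calculation. The reaction is `O=Cc1n[cH:8][cH:4]o1>>[O-]C=C1[N+]#[C:8][CH2:4]O1`. The reactant `O=Cc1n[cH:8][cH:4]o1` is a five-membered ring with one nitrogen and one oxygen, and an aldehyde group stands on the carbon between them. C8 is the ring carbon next to the nitrogen, and C4 is the ring carbon next to the oxygen. The hydrogen H8 moves from one to the other: C8-H8 breaks and C4-H8 forms. In the product `[O-]C=C1[N+]#[C:8][CH2:4]O1` the atom C4 carries two hydrogens, C8 carries none and is drawn with a triple bond to a positively charged nitrogen inside the ring, the carbon of the former aldehyde group is joined to the ring by a double bond, and the oxygen of that group, now singly bonded, carries the negative charge. H8, C8 and C4 are the three atoms of the ring at the transition state.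

Now the reasoning from the structures. The forecaster reasoned that the shift would take away the cyclic stabilization of the ring. It thought that a triple bond bent into a five-membered ring would be costly, and that the separation of charge would add to the cost. The product should therefore lie high above the reactant, in the forecaster's view. The forecaster held that the aldehyde group could take up negative charge but could not make up for what the ring gives away. The forecaster pictured the hydrogen bridging the two carbons with both partial bonds stretched beyond their normal lengths. Because the product was expected to be so high, the forecaster concluded that the transition state should look like the product. The new bond to C4 should then already be the tighter of the two, and the old bond to C8 should be the one stretched further. The barrier was expected to be very large.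

What does the calculation give for the geometry? The starting structure has a C8-H8 distance of 1.09 Å at the reactant end of the path, and the path ends with a C4-H8 distance of 1.10 Å at the product end of the path. Between them lies a saddle point with a single imaginary frequency of 1007i cm-1, and there C4-H8 at the transition state, 1.24 Å, is shorter than C8-H8, 1.42 Å. The motion along that mode is shared unevenly: of the stretching of the two forming and breaking bonds in the imaginary mode, C8-H8 makes up 71%.

How far have the bonds changed at that point? A word on definitions belongs here: the charges are IAO charges and the bond orders are of Wiberg's kind, in the IAO basis, at B3LYP-D3(BJ)/def2-SVP. The saddle point shows a C4-H8 bond order of 0.55 at the transition state and a C8-H8 bond order of 0.34. The bond between the two carbons takes part as well, with a C8-C4 bond order of 1.30. Counted as progress, the two forming and breaking bonds have made 63% of their change in bond order on average. On the course of the path, along the path the bonds change in one stage. The migrating hydrogen carries a charge of 0.16 e on H8 at the reactant end of the path and a charge of 0.25 e on H8 at the transition state.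

Only now do we need energies, and their convention comes with them: the level is ωB97M-V/def2-TZVP//B3LYP-D3(BJ)/def2-SVP in the gas phase and the energies are given in electronic energy, unless something else is named; a barrier is counted from the minimum at the reactant end of the path. For the product side the calculation gives a reaction energy of 68.3 kcal/mol in electronic energy between the minima at the two ends of the path at ωB97M-V/def2-TZVP//B3LYP-D3(BJ)/def2-SVP in the gas phase. For the climb to the saddle point, on this one geometry the barrier in electronic energy above the minimum at the reactant end of the path in the gas phase comes to 84.8 kcal/mol at B3LYP-D3(BJ)/def2-SVP, 81.5 kcal/mol at M06-2X/def2-TZVP and 78.9 kcal/mol at ωB97M-V/def2-TZVP.

That leaves the guesses, taken one by one. On the position of the saddle point along the path: the blind forecast that the transition state would be late holds: the saddle point is late. On the bond that forms: the blind forecast of 1.32 Å for C4-H8 at the transition state came out 0.08 Å too long, which counts as a hit. On the bond that breaks: the forecast of 1.45 Å for C8-H8 came out 0.03 Å too long, which counts as a hit. On the height of the climb: the blind forecast of 82.0 kcal/mol for the barrier in electronic energy above the minimum at the reactant end of the path at ωB97M-V/def2-TZVP//B3LYP-D3(BJ)/def2-SVP in the gas phase came out 3.1 kcal/mol too high.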